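`C[C@@H:7]1[CH:1]=[C:4](c2ccccc2)[CH2:6][C:8](=O)[O:5]1`

A methyl group and a hydrogen sit on C7, and a phenyl group sits on C4; these are the two carbon substituents of the reactant, `C[C@@H:7]1[CH:1]=[C:4](c2ccccc2)[CH2:6][C:8](=O)[O:5]1`. C7 is the one stereocentre of the molecule as drawn, and it carries the ring oxygen O5. The molecule holds one ring of six atoms, five carbons and one oxygen, and this ring is a cyclic ester. Going round from C7, the ring passes through C1, which bears one hydrogen, to C4, joined to C1 by the ring's double bond; it then runs through the methylene carbon C6 to the carbonyl carbon C8, and by way of O5 back to C7. C6 therefore stands between the phenyl-bearing C4 and C8, and C1 stands between C4 and the methyl-bearing C7.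

The step opens the ring at two places. C6-C8 breaks, and C7-O5 breaks in the same step. C6-C4 rises to a double bond, C1-C7 rises to a double bond, and C4-C1 drops to a single bond. O5-C8 rises to a double bond. The whole change is drawn as `C[C@@H:7]1[CH:1]=[C:4](c2ccccc2)[CH2:6][C:8](=O)[O:5]1>>C/[CH:7]=[CH:1]/[C:4](c1ccccc1)=[CH2:6].O=[C:8]=[O:5]`. Every bond in the two products already joins the same pair of atoms in the reactant.

The four carbons C7, C1, C4 and C6 make up the chain of the diene `[CH2:6]=[C:4](/[CH:1]=[CH:7]/C)c1ccccc1`, while C8, its carbonyl oxygen and O5 make up carbon dioxide, `O=C=O`. In the diene the phenyl group stays on C4, an inner carbon of the chain, next to the methylene end C6. The methyl group stays on C7, which is the other end of the diene and keeps its hydrogen. C7 is no stereocentre in the product, and its double bond is drawn trans.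

For this reaction's class there is a card, counted over 53 reactions that we computed ourselves; as drawn, each is a retro-hetero-Diels-Alder loss of carbon dioxide from a 3,6-dihydro-2-pyranone to a diene, and each has a path that joins its two ends; all of them are computed here along the path that forms the new stereogenic double bond in the (E) form, and start from a 3,6-dihydro-2-pyranone with groups at position 6 and on the double bond. The level is ωB97M-V/def2-TZVP//B3LYP-D3(BJ)/def2-SVP in the gas phase, the energies are electronic, and a barrier counts from the minimum at the reactant end of the path. The card's barriers have a median of 40.6 kcal/mol; eight of ten lie between 36.3 kcal/mol and 50.2 kcal/mol. How far such an estimate carries, the members show: left out in turn and given the median of the others, they are missed by 4.9 kcal/mol on the mean; for 21% of them the estimate lies within two kcal/mol. For this reaction the estimate, the median of the other members, is 40.7 kcal/mol. Its calculated barrier is 37.5 kcal/mol. Against the card's middle eight tenths this barrier lies inside the span. At 3.2 kcal/mol too high, the estimate's miss is smaller than the card's mean error of 4.9 kcal/mol. At the saddle point, C6-C8: between 1.69 Å and 1.81 Å in eight of ten of the card's reactions, 1.74 Å by the card's estimate, 1.69 Å in the calculation; C7-O5: between 2.20 Å and 2.26 Å in eight of ten of the card's reactions, 2.23 Å by the card's estimate, 2.25 Å in the calculation. By how far its bonds have changed, this is a central transition state.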